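`CC[CH:4]=[C:8]=O.O=[C:1]=[CH:7]F`

How high is the barrier of this step, when one saddle point can be quoted as so many different numbers?

Look at the drawing before anything else: an ethyl group sits on C4, with C8 next to it bearing an oxygen, and a fluorine sits on C7, with C1 next to it bearing the other oxygen: `CC[CH:4]=[C:8]=O.O=[C:1]=[CH:7]F>>CC[C@H:4]1[C:8](=O)[C@H:7](F)[C:1]1=O`. As drawn, from left to right, this step is a [2+2] cycloaddition of two ketenes to a cyclobutane-1,3-dione. The new bonds are C4-C1 and C8-C7, while C4-C8 and C7-C1 each drop to a single bond.

Someone looking only at these structures would start with the substituents. The forecaster reasoned that the fluorine would make C1 the better electrophile and that the ethyl group would make C4 a better donor. It expected this pairing to lower the barrier below that of two unsubstituted ketenes. The forecaster argued that bending two linear cumulenes into a four-membered ring would cost distortion. The forecaster reasoned that the step should release energy because two weak cumulated double bonds would be traded for two sigma bonds. It expected the fluorine to add to that release by destabilizing its ketene. The forecaster thought that the four-membered diketone would pay some of this back.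

Now for the height itself: the level is ωB97M-V/def2-TZVP//B3LYP-D3(BJ)/def2-SVP in the gas phase and the energies are given in electronic energy, unless something else is named; a barrier is counted from the separated molecules. The calculation gives a barrier in electronic energy above the separated molecules at ωB97M-V/def2-TZVP//B3LYP-D3(BJ)/def2-SVP in the gas phase that comes to 7.3 kcal/mol. The blind forecast of 26.0 kcal/mol for the barrier in electronic energy above the separated molecules at ωB97M-V/def2-TZVP//B3LYP-D3(BJ)/def2-SVP in the gas phase came out 18.7 kcal/mol too high.

That is the bare electronic figure, so let us walk through the other kinds of energy. With the zero-point term comes a barrier in electronic energy with zero-point energy above the separated molecules at ωB97M-V/def2-TZVP//B3LYP-D3(BJ)/def2-SVP in the gas phase that comes to 8.8 kcal/mol. The next kind gives a barrier in enthalpy above the separated molecules at ωB97M-V/def2-TZVP//B3LYP-D3(BJ)/def2-SVP in the gas phase that comes to 8.2 kcal/mol. Free energy then yields a barrier in free energy (harmonic, 1 atm) above the separated molecules at ωB97M-V/def2-TZVP//B3LYP-D3(BJ)/def2-SVP in the gas phase that comes to 21.1 kcal/mol. The treatment of low modes after Grimme places each vibration's entropy between that of a harmonic oscillator and that of a free rotor, the softer the vibration the closer to the rotor, while zero-point energy and enthalpy stay harmonic. This treatment yields a barrier in free energy (low modes after Grimme, 1 atm) above the separated molecules at ωB97M-V/def2-TZVP//B3LYP-D3(BJ)/def2-SVP in the gas phase that comes to 21.4 kcal/mol. A change of standard state leaves a barrier in free energy (harmonic, 1 M) above the separated molecules at ωB97M-V/def2-TZVP//B3LYP-D3(BJ)/def2-SVP in the gas phase that comes to 19.2 kcal/mol. The low-mode treatment under that change leaves a barrier in free energy (low modes after Grimme, 1 M) above the separated molecules at ωB97M-V/def2-TZVP//B3LYP-D3(BJ)/def2-SVP in the gas phase that comes to 19.5 kcal/mol.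

Now move the zero to the complex that the two partners form. There the saddle point stands at a barrier in electronic energy above the complex of the two partners at ωB97M-V/def2-TZVP//B3LYP-D3(BJ)/def2-SVP in the gas phase that comes to 10.8 kcal/mol. On that same zero the free-energy count shows a barrier in free energy (harmonic, 1 atm) above the complex of the two partners at ωB97M-V/def2-TZVP//B3LYP-D3(BJ)/def2-SVP in the gas phase that comes to 14.6 kcal/mol.

How far apart do the two zeros lie? Counted from the complex of the two partners the barrier in electronic energy at B3LYP-D3(BJ)/def2-SVP in the gas phase is 5.2 kcal/mol higher than counted from the separated molecules. Keep basis-set superposition in mind: with a double-zeta basis, partners that sit close use each other's basis functions, so the complex and the saddle point both come out a few kcal/mol too low relative to the separated molecules.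

And where does the step lead? The separated sides show a reaction energy in electronic energy between the separate, relaxed molecules of the two sides at ωB97M-V/def2-TZVP//B3LYP-D3(BJ)/def2-SVP in the gas phase that comes to -36.9 kcal/mol. The blind forecast of -30.0 kcal/mol for the reaction energy in electronic energy between the separate, relaxed molecules of the two sides at ωB97M-V/def2-TZVP//B3LYP-D3(BJ)/def2-SVP in the gas phase came out 6.9 kcal/mol too high. The path itself has a reaction energy in electronic energy between the minima at the two ends of the path at ωB97M-V/def2-TZVP//B3LYP-D3(BJ)/def2-SVP in the gas phase that comes to -33.0 kcal/mol. The geometry level has a reaction energy in electronic energy between the minima at the two ends of the path at B3LYP-D3(BJ)/def2-SVP in the gas phase that comes to -31.4 kcal/mol.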